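Which bonds change when this acetate ester comes apart into an acid and an alkene?

Start from the drawing: `C[C:6](=[O:4])[O:2][C@@H:8](c1cccc(Cl)c1)[CH3:5]>>C[C:6]([OH:4])=[O:2].Clc1cccc([CH:8]=[CH2:5])c1`. In the ester on the left, C8 is a stereocentre: it bears one hydrogen, the ester oxygen O2, a benzene ring with chlorine meta to the point of attachment, and the methyl carbon C5. O2 is joined to the carbonyl carbon C6, which carries the doubly bound oxygen O4 and a methyl group.

The step drawn here, read from left to right, is an ester pyrolysis (syn elimination of an acid from a carboxylic or carbonic ester).

Two molecules stand on the right. One is acetic acid, in which O2 is the carbonyl oxygen and O4 is the hydroxyl oxygen bearing the former H5. The other is meta-chlorostyrene, whose vinyl group is made up of C8, which bears the ring, and C5, a methylene end. H5 passes from C5 to O4, and H5-O4 is the new bond to hydrogen. H5-C5 is lost, and C8-O2 breaks, which parts the acid from the styrene. C5-C8 rises to a double bond. O2-C6 rises to a double bond, and C6-O4 drops to a single bond.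

Electronic energies in the gas phase are used throughout; reaction energies are differences between the separate, relaxed molecules of the two sides; both levels are run on one set of geometries, from B3LYP-D3(BJ)/def2-SVP.

This step's reaction energy reads 19.3 kcal/mol at B3LYP-D3(BJ)/def2-SVP and 18.2 kcal/mol at ωB97M-V/def2-TZVP: a shift of -1.1 kcal/mol.

Within the class, over 220 counted steps, the shift has its median at -2.0 kcal/mol; -3.3 kcal/mol to -0.9 kcal/mol holds eight of ten; this step is among those counted and lies inside that span.

As to a further step of the class, its reaction energy at B3LYP-D3(BJ)/def2-SVP less 2.0 kcal/mol stands for the one at ωB97M-V/def2-TZVP, give or take 1.3 kcal/mol, as far as that span reaches from the median; what the margin covers is the shift's spread among the counted steps, not the error of either level.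

For this step the rule yields 19.3 kcal/mol less 2.0 kcal/mol, that is 17.3 kcal/mol, against 18.2 kcal/mol at ωB97M-V/def2-TZVP, 0.9 kcal/mol away, inside the margin.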